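`COC(=O)O[C@@H:1]1[CH2:4][N:3]1[N:7]=O`

Two bonds have to break, C1-N3 and C4-N3, and both belong to the three-membered ring of the reactant: `COC(=O)O[C@@H:1]1[CH2:4][N:3]1[N:7]=O>>COC(=O)O[CH:1]=[CH2:4].O=[N+:7]=[N-:3]`. No new bond is drawn between atoms that were apart. C1-C4 rises to a double bond, and N3-N7 gains double-bond character. N3 departs carrying N7 and the oxygen on N7, while C1 and C4 remain as the vinyl group, with the methyl carbonate oxygen still on C1. One molecule goes in and two come out.

As drawn, from left to right, this step is a cheletropic loss of nitrous oxide from an N-nitrosoaziridine.

For a chemist weighing up a compound like this, the plain question is how high the barrier is. But which figure is "the barrier"? One saddle point can be quoted in several kinds of energy and from more than one starting point. How far apart do those quotes lie?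

First the convention: barriers are counted from the reactant at its lowest located minimum; unless something else is named they are given in electronic energy, in the gas phase, at ωB97M-V/def2-TZVP//B3LYP-D3(BJ)/def2-SVP. On that convention the step has a barrier in electronic energy above the reactant at its lowest located minimum at ωB97M-V/def2-TZVP//B3LYP-D3(BJ)/def2-SVP in the gas phase that comes to 26.9 kcal/mol.

Next comes zero-point energy, and with it the step has a barrier in electronic energy with zero-point energy above the reactant at its lowest located minimum at ωB97M-V/def2-TZVP//B3LYP-D3(BJ)/def2-SVP in the gas phase that comes to 25.2 kcal/mol. Enthalpy is the next kind along, and here the saddle point carries a barrier in enthalpy above the reactant at its lowest located minimum at ωB97M-V/def2-TZVP//B3LYP-D3(BJ)/def2-SVP in the gas phase that comes to 25.1 kcal/mol. Then comes free energy, where the calculation reports a barrier in free energy (harmonic, 1 atm) above the reactant at its lowest located minimum at ωB97M-V/def2-TZVP//B3LYP-D3(BJ)/def2-SVP in the gas phase that comes to 25.5 kcal/mol. A switch of standard state gives a barrier in free energy (harmonic, 1 M) above the reactant at its lowest located minimum at ωB97M-V/def2-TZVP//B3LYP-D3(BJ)/def2-SVP in the gas phase that comes to 25.5 kcal/mol.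

The treatment of low modes after Grimme gives each vibration an entropy lying between that of a harmonic oscillator and that of a free rotor, closer to the rotor the softer the vibration, and it leaves zero-point energy and enthalpy harmonic. Put through that treatment, the step shows a barrier in free energy (low modes after Grimme, 1 atm) above the reactant at its lowest located minimum at ωB97M-V/def2-TZVP//B3LYP-D3(BJ)/def2-SVP in the gas phase that comes to 25.3 kcal/mol. With the standard state switched as well, the saddle point stands at a barrier in free energy (low modes after Grimme, 1 M) above the reactant at its lowest located minimum at ωB97M-V/def2-TZVP//B3LYP-D3(BJ)/def2-SVP in the gas phase that comes to 25.3 kcal/mol. Taken as a shift alone, going from electronic energy to free energy (low modes after Grimme, 1 M) at B3LYP-D3(BJ)/def2-SVP in the gas phase lowers the barrier, counted from the reactant at its lowest located minimum, by 1.6 kcal/mol.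

From where is the barrier counted? The left side of the drawing holds one molecule, so the count starts from that molecule. That is the zero used so far. The minimum at the reactant end of the path is a starting point of its own, and from there the calculation has a barrier in electronic energy above the minimum at the reactant end of the path at ωB97M-V/def2-TZVP//B3LYP-D3(BJ)/def2-SVP in the gas phase that comes to 26.9 kcal/mol.

What remains is where the step leads, to `C=COC(=O)OC` and `[N-]=[N+]=O`. The step has a reaction energy in electronic energy between the minima at the two ends of the path at B3LYP-D3(BJ)/def2-SVP in the gas phase that comes to -31.6 kcal/mol. It also has a reaction energy in electronic energy between the minima at the two ends of the path at ωB97M-V/def2-TZVP//B3LYP-D3(BJ)/def2-SVP in the gas phase that comes to -28.1 kcal/mol.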